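The bonds to make and break can be read straight off `C/[CH:1]=[CH:3]\CO.Fc1c(F)c(F)c([C:5](=[O:6])[O:2][OH:10])c(F)c1F>>C[C@@H:1]1[C@H:3](CO)[O:10]1.Fc1c(F)c(F)c([C:5]([OH:6])=[O:2])c(F)c1F`: C1-O10, C3-O10 and H10-O6 form, while O10-H10 and O10-O2 break. The step drawn here, read from left to right, is an epoxidation of an alkene by a peracid (the Prilezhaev reaction). On the alkene side, O10 ends up bridging C1 and C3, the epoxide ring closes, and C1-C3 drops to a single bond. On the peracid side, H10 moves over to O6, C5-O6 drops to a single bond and O2-C5 rises to a double bond. That leaves the acid `O=C(O)c1c(F)c(F)c(F)c(F)c1F` beside the epoxide `C[C@H]1O[C@H]1CO`.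

Anyone planning this reaction has a few plain questions. How high is the barrier for this pair of molecules? How much energy comes out over the whole step? And how far do those numbers differ from level to level?

The saddle point and the minima on both sides were optimised at B3LYP-D3(BJ)/def2-SVP, and every other level here is a single point on those geometries. What follows is electronic energy at B3LYP-D3(BJ)/def2-SVP in the gas phase wherever nothing else is named, with each barrier counted from the separated molecules. The geometry's own level gives a barrier of 3.4 kcal/mol in electronic energy above the separated molecules at B3LYP-D3(BJ)/def2-SVP in the gas phase. For the whole step, the calculation has a reaction energy in electronic energy between the separate, relaxed molecules of the two sides at B3LYP-D3(BJ)/def2-SVP in the gas phase that comes to -54.7 kcal/mol.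

The dispersion term comes next. At B3LYP-D3(BJ)/def2-SVP, in electronic energy, the D3(BJ) dispersion term lowers the barrier, counted from the separated molecules, by 4.3 kcal/mol. With that term left out, the calculation has a barrier of 7.7 kcal/mol in electronic energy above the separated molecules at B3LYP/def2-SVP//B3LYP-D3(BJ)/def2-SVP in the gas phase, alongside a reaction energy in electronic energy between the separate, relaxed molecules of the two sides at B3LYP/def2-SVP//B3LYP-D3(BJ)/def2-SVP in the gas phase that comes to -54.6 kcal/mol.

Now change the basis set from there. This brings a barrier of 6.3 kcal/mol in electronic energy above the separated molecules at B3LYP/6-31G(d)//B3LYP-D3(BJ)/def2-SVP in the gas phase, alongside a reaction energy in electronic energy between the separate, relaxed molecules of the two sides at B3LYP/6-31G(d)//B3LYP-D3(BJ)/def2-SVP in the gas phase that comes to -53.0 kcal/mol. In electronic energy in the gas phase, the change from B3LYP-D3(BJ)/def2-SVP to B3LYP/6-31G(d)//B3LYP-D3(BJ)/def2-SVP raises the barrier, counted from the separated molecules, by 2.9 kcal/mol.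

The next level keeps the basis set and the dispersion term of the geometry's level and swaps the functional. It has a barrier of 7.1 kcal/mol in electronic energy above the separated molecules at PBE0-D3(BJ)/def2-SVP//B3LYP-D3(BJ)/def2-SVP in the gas phase, alongside a reaction energy in electronic energy between the separate, relaxed molecules of the two sides at PBE0-D3(BJ)/def2-SVP//B3LYP-D3(BJ)/def2-SVP in the gas phase that comes to -60.0 kcal/mol. In electronic energy in the gas phase, the change from B3LYP-D3(BJ)/def2-SVP to PBE0-D3(BJ)/def2-SVP//B3LYP-D3(BJ)/def2-SVP raises the barrier, counted from the separated molecules, by 3.7 kcal/mol.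

The last two levels use another basis set as well as another functional. The first of them has a barrier of 19.2 kcal/mol in electronic energy above the separated molecules at M06-2X/def2-TZVP//B3LYP-D3(BJ)/def2-SVP in the gas phase, alongside a reaction energy in electronic energy between the separate, relaxed molecules of the two sides at M06-2X/def2-TZVP//B3LYP-D3(BJ)/def2-SVP in the gas phase that comes to -59.4 kcal/mol. In electronic energy in the gas phase, the change from B3LYP-D3(BJ)/def2-SVP to M06-2X/def2-TZVP//B3LYP-D3(BJ)/def2-SVP raises the barrier, counted from the separated molecules, by 15.8 kcal/mol. The second has a barrier of 15.2 kcal/mol in electronic energy above the separated molecules at ωB97X-D/def2-TZVP//B3LYP-D3(BJ)/def2-SVP in the gas phase, alongside a reaction energy in electronic energy between the separate, relaxed molecules of the two sides at ωB97X-D/def2-TZVP//B3LYP-D3(BJ)/def2-SVP in the gas phase that comes to -56.5 kcal/mol. In electronic energy in the gas phase, the change from B3LYP-D3(BJ)/def2-SVP to ωB97X-D/def2-TZVP//B3LYP-D3(BJ)/def2-SVP raises the barrier, counted from the separated molecules, by 11.8 kcal/mol.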